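The two bonds to account for in `C[N@@+:7](c1cccc(Cl)c1)([CH2:6][C:1]#[CH:5])[O-:2]>>C[N:7](c1cccc(Cl)c1)[O:2][CH:5]=[C:1]=[CH2:6]` are C5-O2 and C6-N7. The step drawn here, read from left to right, is a [2,3] shift of propargylamine N-oxides to O-allenyl hydroxylamines.

The left-hand molecule is an amine oxide: N7 carries a formal plus charge and O2, bonded to it, a formal minus charge. N7 is a stereocentre as drawn, with four different groups on it: O2, a methyl group, a phenyl ring with chlorine in the meta position, and the propargyl chain attached through C6. In that chain C6 is a methylene carbon, while C1 and C5 are the two carbons of a terminal alkyne, with C5 bearing the alkyne hydrogen. O2 and C5 stand four bonds apart along the path O2, N7, C6, C1, C5.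

The right-hand molecule has no formal charges. It is a hydroxylamine whose oxygen, O2, is joined to an allene through C5. C5-O2 forms between the oxygen and the end carbon of the alkyne. C6-N7 breaks, which leaves N7 with three bonds and no stereo mark in the drawing. C5-C1 is drawn triple on the left and double on the right. C1-C6 rises to a double bond, with C1 as the central allene carbon and C6 as its methylene end.

For both reaction energies the reactant side's energy is taken off the product side's: a difference between the reactant and the product, each at its lowest located minimum; the geometries, the harmonic frequencies and the energies all come from one level, B3LYP-D3(BJ)/def2-SVP in the gas phase; in this class one molecule becomes another; 298.15 K, every species an ideal gas at 1 atm; the entropy term means minus the temperature times the entropy of the product side less that of the reactant side, so lost entropy shows as a plus. In electronic energy the reaction energy is -26.2 kcal/mol, in free energy -27.8 kcal/mol: this step's correction comes to -1.6 kcal/mol. -1.4 kcal/mol is the entropy term by itself: with the count of molecules unchanged, translation carries over and rotation nearly so; the remaining -0.2 kcal/mol of the correction comes from zero-point energy and thermal enthalpy. For the 17,607 computed steps of whatever class in which one molecule becomes another, the largest with 26 non-hydrogen atoms, the corrections have +0.1 kcal/mol as their median, and four in five of them lie from -1.6 kcal/mol to +3.1 kcal/mol; for any such step of a class not counted here the rule by the count of molecules lets the electronic reaction energy stand as the estimate; margin 3.0 kcal/mol. -1.8 kcal/mol is the median correction of 36 counted steps of this one class; four in five of them lie from -2.7 kcal/mol to -1.6 kcal/mol; the step told here stands at the upper end of that range. The reaction energy in free energy of a further step of this class is estimated as its electronic reaction energy less 1.8 kcal/mol, the margin being 0.9 kcal/mol (how far that range reaches from its median: at least four in five of the counted steps stay within that margin); it is the correction's spread that the margin measures: how accurate the reaction energy is at this level is another matter. Here the rule by the count of molecules leaves -26.2 kcal/mol as it stands, and the calculation gives -27.8 kcal/mol: a gap of 1.6 kcal/mol, inside that rule's margin of 3.0 kcal/mol. The class's rule, worked likewise: -26.2 kcal/mol less 1.8 kcal/mol gives -28.0 kcal/mol, and that lies 0.2 kcal/mol from the computed -27.8 kcal/mol, inside the class's margin of 0.9 kcal/mol; of the two the class's rule lands nearer. For steps of this kind the more reliable ωB97M-V/def2-TZVP puts the electronic reaction energy about 6 kcal/mol higher than B3LYP-D3(BJ)/def2-SVP does, which would make it about -20 kcal/mol for this step.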